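Which bonds have to be made and broken here? Read them off the reaction: `[nH]1c(c([CH:6]=[O:1])c2c1nc(Sc1cccnc1)nc2OC)CC.[N:8]1(/[CH:3]=[CH:11]/C)CCC[C@H]1[C:2]([OH:10])=O>>c12nc(nc(c1c([C@H:6]([OH:1])[C@@H:11](/[CH:3]=[N+:8]1\CCC[C@H]1[C:2]([O-:10])=O)C)c(CC)[nH]2)OC)Sc1cccnc1`. C6-C11 forms, O1-H10 forms, and H10-O10 breaks. Now look at the bonds that stay. C3-C11 drops to a single bond, C6-O1 becomes a single bond, and N8-C3 becomes a double bond. In the product, N8 carries a formal positive charge and O10 a formal negative charge.

What happens here is an addition of a proline enamine to an aldehyde.

How high is the barrier of this step? Which kind of energy do you quote, and where do you place the zero? Before any number, fix the setting: gas-phase electronic energy, with barriers measured from the isolated molecules, where nothing else is named. The source of energies and structures is the neural network potential OrbMol v2.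

What does the saddle point cost on that count? The calculation finds a 6.0 kcal/mol barrier, in electronic energy, above the separate molecules. Is that the only number you can quote? Take the next kind of energy on the menu of options open to you, free energy with a special treatment of soft vibrations. The treatment of low modes after Grimme gives each vibration an entropy between that of a harmonic oscillator and that of a free rotor, the softer the vibration, the closer to the rotor, and it leaves zero-point energy and enthalpy harmonic. In free energy (Grimme's treatment of low modes, 1 atm and 298 K), the barrier counted from the separated molecules is 15.7 kcal/mol higher than in electronic energy. In the calculation, you arrive at a 21.7 kcal/mol barrier, in free energy, above the separate molecules. The path was traced from one starting conformer.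

And the zero? Two partners offer you two places to begin the count. The electronic barrier is 12.0 kcal/mol higher from the complex of the two partners than from the separate molecules. From that second zero, you read an 18.0 kcal/mol barrier, in electronic energy, above the complex of both partners. Beside it stands an 18.6 kcal/mol barrier, in free energy, above the two partners' complex.

And where does the step lead? This step has a 5.1 kcal/mol reaction energy, in electronic energy, from the first minimum to the last (from the complex, not from the isolated molecules). The potential aims to copy ωB97M-V/def2-TZVPD. The energy of the saddle point was lowered by three tenths of a kcal/mol, a correction fitted to DFT on like steps. Zero-point energy is left out of the electronic energies, and a hydrogen moves in this step.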